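Start with what the forecaster could see, and what it could not. You sit in the same seat now: it had the structures, the bonds that change, the level and the medium, and it had no number of the calculation. Here is the step as drawn: `N#Cc1ccc([C:2](c2ccc(C#N)cc2)=[O+:8][O-:7])cc1.[OH2:9]>>N#Cc1ccc([C:2](c2ccc(C#N)cc2)([O:8][OH:7])[OH:9])cc1`. The step drawn here, read from left to right, is a gas-phase addition of the O-H bond of a single water or alcohol molecule across a carbonyl oxide. Partner A is `N#Cc1ccc([C:2](=[O+:8][O-:7])c2ccc(C#N)cc2)cc1`, which bears C2, O7 and O8, and partner B is `[OH2:9]`, which bears H9 and O9.

Read the drawing with me. C2 carries two rings, each with a cyano group para to C2. C2 is doubly bonded to O8, which bears a formal plus charge and is joined to O7, which bears a formal minus charge. On the right, C2 holds O9 as a hydroxyl group, and O7 now bears the former H9. So what has to change? C2-O9 forms, O7-H9 forms and O9-H9 breaks, while C2-O8 drops to a single bond.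

How high should the barrier be? The forecaster reasoned that the two rings would stabilize the carbonyl oxide and get in the way of the water. It reasoned that the cyano groups should make C2 a better electrophile and partly offset that stabilization. The forecaster judged that the barrier should lie above the separated molecules. And where on the path should the saddle point sit? The forecaster reasoned that the transition state should come early because the step should be strongly downhill. The forecaster pictured H9 still closer to O9 than to O7. The forecaster guessed a length for O9-H9 and one for O7-H9.

Now open the calculation. On the energies, unless something else is named, an energy here is an electronic energy at ωB97M-V/def2-TZVP on geometries from B3LYP-D3(BJ)/def2-SVP in the gas phase, and a barrier is counted from the separated molecules. From the bound pair, the calculation finds a barrier in electronic energy above the complex of the two partners at ωB97M-V/def2-TZVP//B3LYP-D3(BJ)/def2-SVP in the gas phase that comes to 8.3 kcal/mol. The height that you asked about is a barrier in electronic energy above the separated molecules at ωB97M-V/def2-TZVP//B3LYP-D3(BJ)/def2-SVP in the gas phase that comes to -3.0 kcal/mol. The blind forecast of 13.0 kcal/mol for the barrier in electronic energy above the separated molecules at ωB97M-V/def2-TZVP//B3LYP-D3(BJ)/def2-SVP in the gas phase came out 16.0 kcal/mol too high. The minus sign means that the saddle point lies below the separated molecules, which first bind to a complex 11.3 kcal/mol below them. And the whole step? It comes with a reaction energy in electronic energy between the separate, relaxed molecules of the two sides at ωB97M-V/def2-TZVP//B3LYP-D3(BJ)/def2-SVP in the gas phase that comes to -45.7 kcal/mol.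

What does the saddle point itself look like? It has a single imaginary frequency of 691i cm-1. Look at H9 and its old bond: the path starts with O9-H9 measuring 0.98 Å at the reactant end of the path, and the optimised structure has O9-H9 measuring 1.12 Å at the transition state. The forecast of 1.10 Å for O9-H9 came out 0.02 Å too short, which counts as a hit. Now the bond that H9 is heading for: the path ends with O7-H9 measuring 0.98 Å at the product end of the path, and the saddle point has O7-H9 measuring 1.36 Å at the transition state. The forecast of 1.38 Å for O7-H9 came out 0.02 Å too long, which counts as a hit. In the motion across the saddle, of the stretching of the three forming and breaking bonds in the imaginary mode, O7-H9 makes up 60%. What about the new bond at carbon? The computed structure has C2-O9 measuring 2.03 Å at the transition state, and the path ends with C2-O9 measuring 1.41 Å at the product end of the path.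

What does it cost to bend the partners into these shapes? The electronic distortion energy of partner A at B3LYP-D3(BJ)/def2-SVP in the gas phase, 16.7 kcal/mol, is larger than that of partner B, 10.4 kcal/mol. Set beside that stands an electronic interaction energy of -31.9 kcal/mol between the two distorted partners at the transition state at B3LYP-D3(BJ)/def2-SVP in the gas phase. Which pair of frontier orbitals lies closer? The gap from the HOMO of partner B to the LUMO of partner A at B3LYP-D3(BJ)/def2-SVP, 4.3 eV, is smaller than the gap from the HOMO of partner A to the LUMO of partner B at B3LYP-D3(BJ)/def2-SVP, 7.9 eV.

Last question: how far have the bonds come? Charges are IAO charges and bond orders are Wiberg bond orders in the IAO basis, at B3LYP-D3(BJ)/def2-SVP. Follow O9 for a moment: it starts with a charge of -0.71 e on O9 at the reactant end of the path and reaches the saddle point with a charge of -0.62 e on O9 at the transition state. The bond order of C2-O9 at the transition state, 0.33, and that of O7-H9, 0.34, are about the same. At the transition state, O7-H9 and O9-H9 are about equally far along, and along the path O7-H9 and O9-H9 change together. Along the path the bonds change in one stage. On average the three forming and breaking bonds stand at 33% of their change in bond order at the transition state. The blind forecast that the transition state would be early holds: this is an early transition state.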